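What changes in this step, bond by bond, and what does the calculation add to the drawing?

Start from the drawing, `C[C:7]#[N+:8][N-:9][CH:6]=[O:3]>>C[c:7]1[n:8][n:9][cH:6][o:3]1`: a methyl group sits on C7, and N9 carries a formyl group made up of C6, its hydrogen and O3. The step drawn here, read from left to right, is a ring closure of an N-acyl nitrile imine to a 1,3,4-oxadiazole. On the left stands an open chain: C7 is triply bonded to N8, N8 bears a positive formal charge, and its neighbour N9 bears a negative one. On the right stands a neutral five-membered ring with one oxygen and two nitrogens. C7-O3 is the new bond, it closes that ring, and no bond breaks. The triple bond C7-N8 drops to a double bond, C6-O3 drops to a single bond, and N9-C6 rises to a double bond.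

Reaction energies are differences between the reactant and the product, each at its lowest located minimum; the comparison is of electronic energies in the gas phase; the two levels differ in how the energy is computed, not in the structures: the geometries are those of B3LYP-D3(BJ)/def2-SVP. This step's reaction energy is -30.9 kcal/mol at B3LYP/def2-SVP and -31.5 kcal/mol at B3LYP-D3(BJ)/def2-SVP; that is a shift of -0.6 kcal/mol. For this class (134 counted steps), the median shift is -0.9 kcal/mol, with eight of ten between -1.0 kcal/mol and -0.5 kcal/mol; among those counted, this step lies inside that span. For a further step of this class, its reaction energy at B3LYP/def2-SVP less 0.9 kcal/mol stands for the one at B3LYP-D3(BJ)/def2-SVP, give or take 0.4 kcal/mol (how far that span reaches from its median); that margin is on the change of level alone. Applied to this step, the rule turns -30.9 kcal/mol into -31.8 kcal/mol (less 0.9 kcal/mol), against -31.5 kcal/mol at B3LYP-D3(BJ)/def2-SVP; the two values lie 0.3 kcal/mol apart, inside the margin. This step's reaction energy is better taken from ωB97M-V/def2-TZVP, which on the same geometries gives -40.3 kcal/mol.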